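`C=[C-:8][N:6](N=[NH2+])[CH3:1]`

The bonds that change in this step lie in a ring of three atoms at the saddle point: the methyl carbon C1, the nitrogen N6 that carries it, and the anionic carbon C8 next to that nitrogen. The reactant is `C=[C-:8][N:6](N=[NH2+])[CH3:1]`. In it N6 holds three partners: the methyl group, the vinyl carbon C8 with its formal negative charge, and the nitrogen chain that ends in a positively charged terminal nitrogen. The product is `C=[C:8](/[N:6]=N/N)[CH3:1]`, drawn with no formal charges. Reading one structure against the other, the methyl group moves from N6 to its neighbour C8. C1-N6 breaks and C1-C8 forms, while the link from N6 to C8 stays in place as the third side of the ring. The drawn product also shows a double bond from N6 to the next nitrogen and a plain amino end.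

The saddle point and the minima on both sides of it were optimised at B3LYP-D3(BJ)/def2-SVP, and every other level treated below is a single point on those geometries. Two questions are open for this case. How high is the climb for the methyl shift? And by how much does that number move when the level is changed while the geometries are kept?

A convention is needed for the energies: what follows is electronic energy at B3LYP-D3(BJ)/def2-SVP in the gas phase wherever nothing else is named, with each barrier counted from the minimum at the reactant end of the path. For the methyl shift the calculation gives a barrier in electronic energy above the minimum at the reactant end of the path at B3LYP-D3(BJ)/def2-SVP in the gas phase that comes to 39.7 kcal/mol. With the dispersion term left out, the calculation gives a barrier in electronic energy above the minimum at the reactant end of the path at B3LYP/def2-SVP//B3LYP-D3(BJ)/def2-SVP in the gas phase that comes to 39.2 kcal/mol. Next in the series of levels stands a barrier in electronic energy above the minimum at the reactant end of the path at M06-2X/def2-TZVP//B3LYP-D3(BJ)/def2-SVP in the gas phase that comes to 39.3 kcal/mol. The fourth level yields a barrier in electronic energy above the minimum at the reactant end of the path at ωB97M-V/def2-TZVP//B3LYP-D3(BJ)/def2-SVP in the gas phase that comes to 39.4 kcal/mol.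

The reaction energies are a separate matter, taken in the same order of levels. At the geometry's own level the calculation gives a -62.4 kcal/mol reaction energy in electronic energy between the minima at the two ends of the path at B3LYP-D3(BJ)/def2-SVP in the gas phase. It then gives a -62.7 kcal/mol reaction energy in electronic energy between the minima at the two ends of the path at B3LYP/def2-SVP//B3LYP-D3(BJ)/def2-SVP in the gas phase. The third entry is a -65.2 kcal/mol reaction energy in electronic energy between the minima at the two ends of the path at M06-2X/def2-TZVP//B3LYP-D3(BJ)/def2-SVP in the gas phase. The series closes with a -66.3 kcal/mol reaction energy in electronic energy between the minima at the two ends of the path at ωB97M-V/def2-TZVP//B3LYP-D3(BJ)/def2-SVP in the gas phase.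

What remains is the size of each shift in the barrier against the geometry's own level, for this one saddle point and these levels only. As for the dispersion term, at B3LYP-D3(BJ)/def2-SVP, in electronic energy, the D3(BJ) dispersion term moves the barrier, counted from the minimum at the reactant end of the path, by 0.4 kcal/mol, which counts as about the same. For the next level in the series, in electronic energy in the gas phase, the change from B3LYP-D3(BJ)/def2-SVP to M06-2X/def2-TZVP//B3LYP-D3(BJ)/def2-SVP moves the barrier, counted from the minimum at the reactant end of the path, by 0.3 kcal/mol, which counts as about the same. Finally, in electronic energy in the gas phase, the change from B3LYP-D3(BJ)/def2-SVP to ωB97M-V/def2-TZVP//B3LYP-D3(BJ)/def2-SVP moves the barrier, counted from the minimum at the reactant end of the path, by 0.3 kcal/mol, which counts as about the same.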